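Bonds to make and break in `N[N@H+:7]1C=[CH:8][CH2:9]/[C:5]1=C(\[O-])O>>O=C(O)[C:5]#[CH:9].N[NH:7]C=[CH2:8]`: C8-H9 forms, and N7-C5, H9-C9 and C8-C9 break. One bond made, three broken.

Now the reactant, atom by atom, for my own later sanity. Its ring has five members. Going round it: N7, a carbon with no label, C8, C9, C5, and back to N7. N7 carries an amino group and one hydrogen, and it bears the formal positive charge. The unlabelled ring carbon is double-bonded to C8. C9 is the methylene carbon of the ring, and H9 is one of its two hydrogens. C5 is double-bonded to a carbon outside the ring, and that carbon bears a hydroxyl group and an oxygen with the formal negative charge.

The two products as drawn are neutral. The acid `[CH:9]#[C:5]C(=O)O` holds C5 and C9, joined by a triple bond, with the carboxylic acid group on C5. The other one, `[CH2:8]=C[NH:7]N`, holds N7 and C8: N7 still has its amino group and its hydrogen, and C8 is now a methylene end that carries the former H9.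

Atom bookkeeping: C9 loses H9, loses C8 and ends up triple-bonded to C5. The double bond from C5 to the carbon outside the ring drops to a single bond, and that carbon's bond to the negatively charged oxygen rises to a double bond. C8 loses C9 and gains H9. N7 loses C5 and stays bonded to the unlabelled carbon. H9 moves between two ring neighbours.

So what is open? Where does the transition state lie? How high is it? And do C8-C9, H9-C9, C8-H9 and N7-C5 change together, or one after the other?

Conventions, once: unless something else is named, an energy here is an electronic energy at B3LYP-D3(BJ)/def2-SVP in the gas phase, and a barrier is counted from the minimum at the reactant end of the path. Also, the bond orders are of Wiberg's kind, in the IAO basis.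

On to the path. Take the ring neighbours C8 and C9, and H9 next to them. At 25% of the stretch of the path in which the bonds change the electronic energy at B3LYP-D3(BJ)/def2-SVP in the gas phase is 57.3 kcal/mol above the minimum at the reactant end of the path, with C8-H9 at 1.98 Å (bond order 0.08), N7-C5 at 1.49 Å (0.93), H9-C9 at 1.12 Å (0.87), C8-C9 at 2.36 Å (0.39).

Now the top of the path. Where is it? The transition state lies at 34% of the stretch of the path in which the bonds change, and judged by how far the bond changes have come, the transition state is early. How high is it? The calculation gives a barrier of 70.0 kcal/mol in electronic energy above the minimum at the reactant end of the path at B3LYP-D3(BJ)/def2-SVP in the gas phase. Beside it stands a barrier of 75.7 kcal/mol in electronic energy above the minimum at the reactant end of the path at ωB97M-V/def2-TZVP//B3LYP-D3(BJ)/def2-SVP in the gas phase.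

At that saddle point, which of the breaking bonds has come furthest? At the transition state, C8-C9 is further along than H9-C9, and H9-C9 is further along than N7-C5 at the transition state. And the two bonds at H9? At the transition state, C8-H9 and H9-C9 are about equally far along.

Then turn to N7-C5, the bond that ties the ring nitrogen to C5, and keep an eye on the distance from C9 to H9 as well. At 75% of the stretch of the path in which the bonds change the electronic energy at B3LYP-D3(BJ)/def2-SVP in the gas phase is 41.1 kcal/mol above the minimum at the reactant end of the path, with C8-H9 at 1.09 Å (bond order 0.92), N7-C5 at 1.70 Å (0.58), H9-C9 at 2.34 Å (0.01), C8-C9 at 3.06 Å (0.01). The point at 75% of that stretch is not the path's end: its energy stands 53.3 kcal/mol above the minimum at the product end of the path. The calculation has a reaction energy in electronic energy between the minima at the two ends of the path at B3LYP-D3(BJ)/def2-SVP in the gas phase that comes to -12.2 kcal/mol.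

Along the path C8-C9 changes before C8-H9, and along the path C8-H9 changes before N7-C5. Along the path C8-H9 and H9-C9 change together. As for the shape of the whole thing, the path runs in two stages through a single transition state, with no minimum between them.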